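`CC(C)[C:1]#[N+:8][O-:5].Fc1cc(F)cc([C:6]#[N:3])c1`

Start with the bonds you have to make in this drawing, C1-N3 and O5-C6: `CC(C)[C:1]#[N+:8][O-:5].Fc1cc(F)cc([C:6]#[N:3])c1>>CC(C)[c:1]1[n:8][o:5][c:6](-c2cc(F)cc(F)c2)[n:3]1`. As drawn, from left to right, this step is a 1,3-dipolar cycloaddition of a nitrile oxide to a cyano group. Partner A is `CC(C)[C:1]#[N+:8][O-:5]`, which bears C1, O5 and N8, and partner B is `[N:3]#[C:6]c1cc(F)cc(F)c1`, which bears N3 and C6.

Now read the structures with me. C1 carries the isopropyl group and is joined to N8 by a triple bond. N8 in turn carries O5; N8 has the positive formal charge and O5 the negative one. C6 is joined to N3 by a triple bond too, and C6 carries the phenyl ring with its two fluorine atoms. In the product, C1, N8, O5, C6 and N3 form a ring of five atoms.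

So what do you need to ask? Does the path pass through an intermediate? How far have the new bonds come at the saddle point? What has become of C1-N8, N3-C6 and N8-O5 there? Which partner gives electrons? And how high is the climb?

Take the path: the path has a single stage. What does the saddle point look like? The optimised structure, with a single imaginary frequency of 383i cm-1, has C1-N3 at 2.05 Å and O5-C6 at 2.22 Å at the transition state. How do you measure progress? Here bond orders are Wiberg bond orders in the IAO basis and charges are IAO charges, at B3LYP-D3(BJ)/def2-SVP. The bond order of C1-N3 at the transition state, 0.30, is larger than that of O5-C6, 0.22. The two forming bonds have made 22% of their change in bond order on average at the transition state, and the calculation reports a synchronicity of 0.88 at the transition state. Where does that place it between the two ends? The saddle point is early. And the old bonds? The same structure holds a C1-N8 bond order of 2.15 at the transition state, an N3-C6 bond order of 2.55 and an N8-O5 bond order of 1.33.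

Which way do electrons go? Look at the frontier orbitals: the gap from the HOMO of partner B to the LUMO of partner A at B3LYP-D3(BJ)/def2-SVP, 8.3 eV, is larger than the gap from the HOMO of partner A to the LUMO of partner B at B3LYP-D3(BJ)/def2-SVP, 4.6 eV. At the saddle point, partner A has given up 0.03 e of charge at the transition state.

Now you can ask about the height of the climb. Unless something else is named, barriers are counted from the complex of the two partners and given in free energy (harmonic, 1 atm), in the gas phase, at M06-2X/def2-TZVP//B3LYP-D3(BJ)/def2-SVP. The calculation arrives at a 23.2 kcal/mol barrier in free energy (harmonic, 1 atm) above the complex of the two partners at M06-2X/def2-TZVP//B3LYP-D3(BJ)/def2-SVP in the gas phase. Where does the step end? It ends with a reaction energy of -44.2 kcal/mol in free energy (harmonic, 1 atm) between the minima at the two ends of the path at M06-2X/def2-TZVP//B3LYP-D3(BJ)/def2-SVP in the gas phase.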